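Let us begin with the two structures on the board. Partner A is `CN(C)[c:6]1nc[cH:4][n:7][n:9]1`, which bears C4, C6, N7 and N9, and partner B is `[CH:1]#[C:8]c1cccnc1`, which bears C1 and C8. Partner A is a six-membered ring with three nitrogens. N7 and N9 are bonded to each other. C6 carries the dimethylamino group and stands next to N9, while C4 carries a hydrogen and stands next to N7. In partner B, C8 carries the pyridine ring and C1 carries a hydrogen, with a triple bond between them.

We write the whole change as `CN(C)[c:6]1nc[cH:4][n:7][n:9]1.c1cncc([C:8]#[CH:1])c1>>CN(C)[c:6]1nc[cH:4][cH:1][c:8]1-c1cccnc1.[N:7]#[N:9]`. As drawn, from left to right, this step is a Diels-Alder reaction of a triazine or pyridazine with an alkyne in which dinitrogen leaves in the same kinetic step. From the saddle point the path followed at this level leads down to the aromatic ring and dinitrogen and passes the bicyclic adduct's geometry without stopping at a minimum.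

From the drawing, C6-C8 and C4-C1 form, C6-N9 and N7-C4 break, and N7 and N9 leave as dinitrogen. That leaves us with questions. Does the end carrying the dimethylamino group bond at the same pace as the end carrying hydrogen? Does the loss of nitrogen begin along with the new bonds? Where between reactant and product does the saddle point lie?

Before we talk about progress, one convention: charges are IAO charges and bond orders are Wiberg bond orders in the IAO basis, at B3LYP-D3(BJ)/def2-SVP. What does the saddle point look like? In the optimised structure we find 2.74 Å for C6-C8 and 1.79 Å for C4-C1 and 1.38 Å for C6-N9 and 1.41 Å for N7-C4 at the transition state. The two bonds that break start from C6-N9 at 1.36 Å at the reactant end of the path and N7-C4 at 1.33 Å.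

How far has each bond come? In the calculation, C4-C1 has made 43% of its change in bond order at the transition state, while C6-C8 has made 9% of its change in bond order. On the breaking side, C6-N9 has made 8% of its change in bond order, and N7-C4 has made 22% of its change in bond order. Which bond moves first? Along the path C4-C1 changes before C6-C8. Along the path N7-C4 and C6-N9 change together. Where on the path are we? On average the four forming and breaking bonds stand at 20% of their change in bond order at the transition state, and the saddle point is early. And the overall shape? The path runs in two stages through a single transition state, with no minimum between them.

How high is the climb? Unless something else is named, an energy here is an electronic energy at ωB97X-D/def2-SVP on geometries from B3LYP-D3(BJ)/def2-SVP in the gas phase and a barrier is counted from the complex of the two partners. The computed climb comes out as a 29.7 kcal/mol barrier above the complex of the two partners, in electronic energy at ωB97X-D/def2-SVP//B3LYP-D3(BJ)/def2-SVP in the gas phase.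

What does it cost to bend each partner into shape? The electronic distortion energy of partner A at B3LYP-D3(BJ)/def2-SVP in the gas phase, 19.6 kcal/mol, is larger than that of partner B, 12.5 kcal/mol. The 19.6 kcal/mol of electronic energy to distort partner A, the 12.5 kcal/mol of electronic energy to distort partner B and the electronic interaction energy of -16.6 kcal/mol between them add up to the barrier of 15.5 kcal/mol in electronic energy above the separated molecules at B3LYP-D3(BJ)/def2-SVP in the gas phase.

The step ends with a reaction energy of -84.9 kcal/mol between the minima at the two ends of the path, in electronic energy at ωB97X-D/def2-SVP//B3LYP-D3(BJ)/def2-SVP in the gas phase.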